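Question: how high is the barrier of the step `Fc1ccc([C:4]([CH:2]=[CH2:5])=[CH2:8])cc1.C[C:1]#[C:3]C#N>>C[C:1]1=[C:3](C#N)[CH2:5][CH:2]=[C:4](c2ccc(F)cc2)[CH2:8]1`, and how far does that number differ from one level of theory to another?

Two bonds have to be made, C5-C3 and C8-C1, and no bond has to break outright. The diene `[CH2:5]=[CH:2][C:4](=[CH2:8])c1ccc(F)cc1` offers its two methylene ends, C5 and C8. The alkyne `C[C:1]#[C:3]C#N` offers C3, which bears the cyano group, and C1, which bears the methyl group. C5-C2 drops to a single bond, and so does C4-C8. C2-C4 rises to a double bond, and C3-C1, drawn triple on the left, stands double on the right. The product `C[C:1]1=[C:3](C#N)[CH2:5][CH:2]=[C:4](c2ccc(F)cc2)[CH2:8]1` has a ring of six atoms: C1, C3, C5, C2, C4 and C8, with the fluorophenyl group still on C4. The step drawn here, read from left to right, is a Diels-Alder reaction with an alkyne as the dienophile.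

The saddle point and the minima on both sides were optimised at B3LYP-D3(BJ)/def2-SVP, and every other level is a single point on those structures. How high does the saddle point lie at the geometry's own level? What does each other level give for the barrier, and for the reaction energy?

The level is B3LYP-D3(BJ)/def2-SVP in the gas phase, the energies are given in electronic energy and a barrier is counted from the separated molecules, unless something else is named. At the saddle point the reacting atoms form a ring of six atoms. The calculation finds a barrier of 15.0 kcal/mol above the separated molecules, in electronic energy at B3LYP-D3(BJ)/def2-SVP in the gas phase. The single points open with a barrier of 22.2 kcal/mol above the separated molecules, in electronic energy at B3LYP/6-31G(d)//B3LYP-D3(BJ)/def2-SVP in the gas phase. Next in the series stands a barrier of 17.4 kcal/mol above the separated molecules, in electronic energy at B3LYP-D3(BJ)/def2-TZVP//B3LYP-D3(BJ)/def2-SVP in the gas phase. Turning to other functionals, the calculation arrives at a barrier of 15.1 kcal/mol above the separated molecules, in electronic energy at PBE0-D3(BJ)/def2-TZVP//B3LYP-D3(BJ)/def2-SVP in the gas phase. Then comes a barrier of 20.0 kcal/mol above the separated molecules, in electronic energy at M06-2X/6-311+G(d,p)//B3LYP-D3(BJ)/def2-SVP in the gas phase. The series closes with a barrier of 19.8 kcal/mol above the separated molecules, in electronic energy at ωB97X-D/def2-SVP//B3LYP-D3(BJ)/def2-SVP in the gas phase.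

Now the reaction energies, in the same order. The geometry's own level yields a -65.1 kcal/mol reaction energy between the separate, relaxed molecules of the two sides, in electronic energy at B3LYP-D3(BJ)/def2-SVP in the gas phase. The single points continue with a -58.1 kcal/mol reaction energy between the separate, relaxed molecules of the two sides, in electronic energy at B3LYP/6-31G(d)//B3LYP-D3(BJ)/def2-SVP in the gas phase. Next stands a -58.5 kcal/mol reaction energy between the separate, relaxed molecules of the two sides, in electronic energy at B3LYP-D3(BJ)/def2-TZVP//B3LYP-D3(BJ)/def2-SVP in the gas phase. The calculation then has a -70.2 kcal/mol reaction energy between the separate, relaxed molecules of the two sides, in electronic energy at PBE0-D3(BJ)/def2-TZVP//B3LYP-D3(BJ)/def2-SVP in the gas phase. After that comes a -63.1 kcal/mol reaction energy between the separate, relaxed molecules of the two sides, in electronic energy at M06-2X/6-311+G(d,p)//B3LYP-D3(BJ)/def2-SVP in the gas phase. The last entry is a -71.8 kcal/mol reaction energy between the separate, relaxed molecules of the two sides, in electronic energy at ωB97X-D/def2-SVP//B3LYP-D3(BJ)/def2-SVP in the gas phase.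

What remains is the offset of each barrier from the geometry's own level, level by level. With B3LYP-D3(BJ)/def2-SVP as the reference, B3LYP/6-31G(d)//B3LYP-D3(BJ)/def2-SVP gives a barrier, counted from the separated molecules, that is 7.2 kcal/mol higher, in electronic energy in the gas phase. With B3LYP-D3(BJ)/def2-SVP as the reference, B3LYP-D3(BJ)/def2-TZVP//B3LYP-D3(BJ)/def2-SVP gives a barrier, counted from the separated molecules, that is 2.4 kcal/mol higher, in electronic energy in the gas phase. Among the other functionals, with B3LYP-D3(BJ)/def2-SVP as the reference, PBE0-D3(BJ)/def2-TZVP//B3LYP-D3(BJ)/def2-SVP moves the barrier, counted from the separated molecules, by no more than 0.1 kcal/mol, in electronic energy in the gas phase: the two values count as about the same. Next, with B3LYP-D3(BJ)/def2-SVP as the reference, M06-2X/6-311+G(d,p)//B3LYP-D3(BJ)/def2-SVP gives a barrier, counted from the separated molecules, that is 5.0 kcal/mol higher, in electronic energy in the gas phase. Finally, with B3LYP-D3(BJ)/def2-SVP as the reference, ωB97X-D/def2-SVP//B3LYP-D3(BJ)/def2-SVP gives a barrier, counted from the separated molecules, that is 4.8 kcal/mol higher, in electronic energy in the gas phase.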